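Start with what you can read straight off the drawing, the groups on and next to the reacting atoms: `CC/[CH:3]=[N+:2](/C)[O-:5].C[C:8]([N+](=O)[O-])=[CH2:9]>>CC[C@@H:3]1[N:2](C)[O:5][C@:8](C)([N+](=O)[O-])[CH2:9]1`. As drawn, from left to right, this step is a 1,3-dipolar cycloaddition of a nitrone to an alkene.

What does the nitrone carry? C3 bears one hydrogen and an ethyl group, and a double bond joins it to N2. N2 bears a methyl group and O5. It carries the formal positive charge, and O5, which has no other partner, carries the formal negative charge. So you have a chain of three atoms, with C3 at one end and O5 at the other.

And the alkene? C8 bears a methyl group and a nitro group, and C9 is a methylene end with its two hydrogens. Both substituents of this alkene stand on C8.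

Which atoms meet? Read the labels across the arrow. C3 of the nitrone meets C9, the methylene end, and O5 meets C8, the carbon with the methyl and nitro groups. Two bonds form: C3-C9 forms and O5-C8 forms. No bond breaks in the drawing. Two drawn double bonds change instead: C3-N2 drops to a single bond, and C9-C8 drops to a single bond. At the saddle point the reacting atoms C3, N2, O5, C8 and C9 form a ring of five atoms, and the transition state is exo.

What is new in the product? A saturated ring of five atoms, with nitrogen and oxygen as neighbours in it. The formal charges on N2 and O5 are gone, and C3 and C8 are now stereocentres, each drawn with a defined configuration.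

Barriers from the separated molecules, in electronic energy, in the gas phase, on geometries optimised at B3LYP-D3(BJ)/def2-SVP. At B3LYP/def2-SVP this step's barrier is 12.8 kcal/mol, at B3LYP-D3(BJ)/def2-SVP 3.8 kcal/mol: a move by -9.0 kcal/mol. In its class, 299 steps computed alike, the same change comes to -8.6 kcal/mol in the median and to between -10.1 kcal/mol and -7.3 kcal/mol in eight of ten: this step lies inside that span. Add the class's median to a barrier at B3LYP/def2-SVP: in eight of ten or more of these steps the sum lay within 1.5 kcal/mol of the barrier at B3LYP-D3(BJ)/def2-SVP; on a next step of the class allow for as much. This step's own sum, 4.2 kcal/mol, misses its barrier at B3LYP-D3(BJ)/def2-SVP by 0.4 kcal/mol: within the allowance. On the same geometries the more reliable ωB97M-V/def2-TZVP gives this step a barrier of 11.0 kcal/mol.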